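The forecaster thought of one ring-closing event when it saw `Clc1ccc([N:1]=[N+:7]=[N-:6])cc1.C[C:4](C)=[CH:3][N+](=O)[O-]>>C[C:4]1(C)[N:6]=[N:7][N:1](c2ccc(Cl)cc2)[C@H:3]1[N+](=O)[O-]`. The step drawn here, read from left to right, is a 1,3-dipolar cycloaddition of an azide to an alkene. Partner A is `[N-:6]=[N+:7]=[N:1]c1ccc(Cl)cc1`, which bears N1, N6 and N7, and partner B is `C[C:4](C)=[CH:3][N+](=O)[O-]`, which bears C3 and C4. In the drawing, N1 carries the chlorinated aryl ring, N6 is the terminal nitrogen of the azide, and N7 stands between them. C3 bears the nitro group and one hydrogen, while C4 bears two methyl groups. N1-C3 and N6-C4 are the new bonds, and N1, N7, N6, C4 and C3 make up a ring of five atoms in the product. The C3-C4 double bond drops to a single bond, and N1-N7 drops to a single bond as well.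

The forecaster mistakenly reasoned that the nitro group would pull density away from C3 and leave C4 as the electron-rich end of the alkene, whereas C4 is in fact the electron-poor end. It reasoned, again mistakenly, that the chlorinated ring would pull density from N1 and leave N6 as the more nucleophilic nitrogen, whereas the nucleophilic end of an azide is the substituted nitrogen, N1. From those premises the forecaster argued that a purely electronic match would pair N6 with C3. For the pairing drawn here the forecaster assumed that the methyl groups on C4 and the geometry of the aryl nitrogen beside C3 would decide the outcome. The forecaster expected N1-C3 to be the shorter contact at the transition state and N6-C4 to be the longer one. The forecaster thought that the methyl groups would obstruct the approach to C4 and raise the barrier from the prereactive complex. The forecaster concluded that long new bonds and slight pyramidalization would place the transition state early.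

The calculation locates a saddle point with a single imaginary frequency of 395i cm-1, and the path runs in one stage. For the contact between the aryl-bearing nitrogen and the nitro-bearing carbon, the optimised structure has an N1-C3 distance of 2.16 Å at the transition state. The forecast of 2.10 Å for N1-C3 is 0.06 Å shorter than the calculated value and counts as a hit. The contact between the terminal nitrogen and the methyl-bearing carbon comes out with an N6-C4 distance of 2.00 Å. The forecast of 2.30 Å for N6-C4 is 0.30 Å longer than the calculated value. The guess that N1-C3 would be the shorter of the two contacts does not hold. The product carries an N1-C3 distance of 1.42 Å at the product end of the path and an N6-C4 distance of 1.49 Å. Both contacts stretch in the motion across the saddle point: N1-C3 makes up 37% of the stretching of the two forming bonds in the imaginary mode, and N6-C4 makes up 63% of the stretching of the two forming bonds in the imaginary mode.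

The electrons come next, and by bond order is meant the Wiberg bond order in the IAO basis, by charge the IAO charge, at B3LYP-D3(BJ)/def2-SVP. The two new contacts stand at a bond order of 0.32 for N1-C3 at the transition state and a bond order of 0.43 for N6-C4. The bonds of the two partners stand at a bond order of 1.38 for N1-N7, a bond order of 2.06 for N6-N7 and a bond order of 1.37 for C3-C4. N1-C3 has covered 31% of the way to its product bond order, and N6-C4 has covered 45% of the way to its product bond order. The step has a synchronicity of 0.81 at the transition state. On average the two forming bonds stand at 38% of their change in bond order at the transition state. As for where the transition state lies along the path, the blind forecast that the transition state would be early holds: the transition state is early.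

The frontier levels that face each other across the new contacts are the HOMO of partner A at -6.4 eV at B3LYP-D3(BJ)/def2-SVP and the LUMO of partner B at -2.3 eV at B3LYP-D3(BJ)/def2-SVP. The gap from the HOMO of partner A to the LUMO of partner B at B3LYP-D3(BJ)/def2-SVP, 4.1 eV, is smaller than the gap from the HOMO of partner B to the LUMO of partner A at B3LYP-D3(BJ)/def2-SVP, 6.4 eV.

Energies enter at this point, and what follows is free energy (harmonic, 1 atm) at ωB97X-D/def2-TZVP on geometries from B3LYP-D3(BJ)/def2-SVP in the gas phase, with each barrier counted from the complex of the two partners, wherever nothing else is named. Bending the two partners into their saddle-point shapes has a price, and the electronic distortion energy of partner B at B3LYP-D3(BJ)/def2-SVP in the gas phase, 12.0 kcal/mol, is smaller than that of partner A, 25.0 kcal/mol. Against that price stands an electronic interaction energy of -23.1 kcal/mol between the two distorted partners at the transition state at B3LYP-D3(BJ)/def2-SVP in the gas phase. Across the whole step the calculation gives a reaction energy that comes to -17.5 kcal/mol between the minima at the two ends of the path, in free energy (harmonic, 1 atm) at ωB97X-D/def2-TZVP//B3LYP-D3(BJ)/def2-SVP in the gas phase. The electronic profile has a 14.0 kcal/mol barrier above the separated molecules, in electronic energy at B3LYP-D3(BJ)/def2-SVP in the gas phase. The convention set above gives a 31.4 kcal/mol barrier above the complex of the two partners, in free energy (harmonic, 1 atm) at ωB97X-D/def2-TZVP//B3LYP-D3(BJ)/def2-SVP in the gas phase. The blind forecast of 24.0 kcal/mol for the barrier in free energy (harmonic, 1 atm) above the complex of the two partners at ωB97X-D/def2-TZVP//B3LYP-D3(BJ)/def2-SVP in the gas phase lies 7.4 kcal/mol under the calculated value.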